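Start with what you can read off the drawings. Here are the two molecules: `[CH2:3]=[CH:9][C@@H:1]([S:2][C:6]#[N:5])C1CCCC1` and `[CH2:3]=[CH:9][C@@H:1]([S:2][C:6]#[N:5])c1ccccc1OC`. What sits on C1? In both you find a hydrogen, the sulfur S2 with its cyano group, and the alkene carbon C9, which leads on to the terminal carbon C3. The fourth group is the one that varies: a cyclopentyl ring in one member, a 2-methoxyphenyl ring in the other. Nothing else differs.

What happens to these molecules? Read it from the labelled cyclopentyl reaction: `C1CCC([C@@H:1]([CH:9]=[CH2:3])[S:2][C:6]#[N:5])C1>>C1CCC(/[CH:1]=[CH:9]/[CH2:3][N:5]=[C:6]=[S:2])C1`. The 2-methoxyphenyl member is drawn the same way. N5-C3 forms and S2-C1 breaks, while C1-C9 and S2-C6 rise to double bonds, C9-C3 drops to a single bond and C6-N5 drops from a triple to a double bond. The reacting atoms form a ring of six atoms at the transition state. So where does the change sit? You will find it directly on C1, an atom that loses a bond.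

What would you predict from that alone? The forecaster reasoned that C1 should take on partial positive charge as S2-C1 breaks. Groups that stabilise that charge should lower the barrier, and groups that conjugate with the forming C1-C9 double bond should lower it too. The forecaster expected the 2-methoxyphenyl ring to do both. The forecaster judged that the cyclopentyl group would help C1 only weakly and would offer no conjugation. The forecaster expected the 2-methoxyphenyl member to have the lower barrier and a gap of a size that it named.

How high are the barriers? Barriers are counted from the reactant at its lowest located minimum; unless something else is named they are given in electronic energy, in the gas phase, at ωB97M-V/def2-TZVP//B3LYP-D3(BJ)/def2-SVP. For the direction, the blind forecast that the 2-methoxyphenyl member would have the lower barrier holds: the barrier in electronic energy above the reactant at its lowest located minimum at ωB97M-V/def2-TZVP//B3LYP-D3(BJ)/def2-SVP in the gas phase for the cyclopentyl member, 24.8 kcal/mol, is higher than that for the 2-methoxyphenyl member, 21.8 kcal/mol. The blind forecast of 3.5 kcal/mol for the gap by which the 2-methoxyphenyl member would lie below the other, both barriers taken in electronic energy above the reactant at its lowest located minimum at ωB97M-V/def2-TZVP//B3LYP-D3(BJ)/def2-SVP in the gas phase, came out 0.5 kcal/mol too large, which counts as a hit. Put as one difference, the barrier in electronic energy above the reactant at its lowest located minimum at ωB97M-V/def2-TZVP//B3LYP-D3(BJ)/def2-SVP in the gas phase of the 2-methoxyphenyl member lies 3.0 kcal/mol below that of the cyclopentyl member.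

Now look at each transition state for yourself. The bond orders are of Wiberg's kind, in the IAO basis and the charges are IAO charges, at B3LYP-D3(BJ)/def2-SVP. The varied group stands on C1. The bond to ask about next is S2-C1, set against N5-C3. At the transition state of the cyclopentyl member, S2-C1 is further along than N5-C3, and S2-C1 is further along than N5-C3 at the transition state of the 2-methoxyphenyl member. How evenly do the two bonds change? The synchronicity at the transition state of the 2-methoxyphenyl member, 0.49, is smaller than that at the transition state of the cyclopentyl member, 0.59. And what of their progress and the charges on the reacting atoms? The two members are about the same in the mean share of their change in bond order that the two forming and breaking bonds have made, the charge on N5, the charge on S2, the charge on C1 and the charge on C3, all at the transition state. Where on the path do these saddle points stand? The transition state is central in both members.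

Where does the step end? At the end of the path, the reaction energy in electronic energy between the reactant and the product, each at its lowest located minimum at ωB97M-V/def2-TZVP//B3LYP-D3(BJ)/def2-SVP in the gas phase for the cyclopentyl member, -4.4 kcal/mol, is higher than that for the 2-methoxyphenyl member, -6.8 kcal/mol.

How far does the effect hang on the level? Compare the gap you have seen with this pair: the barrier in electronic energy above the reactant at its lowest located minimum at B3LYP-D3(BJ)/def2-SVP in the gas phase for the cyclopentyl member, 16.3 kcal/mol, is higher than that for the 2-methoxyphenyl member, 11.8 kcal/mol.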